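The first thought on seeing the structures would go to a very reactive radical meeting a ring. The reaction as drawn is `[c:7]1(/N=N\Nc2c(cccc2)C#N)[cH:3][cH:1]ccc1C#N.F[C:9](F)F>>F[C:9](F)([C@H:3]1[C:7](/N=N\Nc2c(C#N)cccc2)C(=CC=[CH:1]1)C#N)F`. The step is an attack of a small carbon radical at a carbon of a six-membered aromatic ring. In the substrate, C3 carries a hydrogen and sits in the six-membered ring between C1 and C7. C7 bears the triazene chain, and the other ring neighbour of C7 bears a cyano group. C9 is the central carbon of the trifluoromethyl radical, with its three fluorines. One bond forms, C3-C9, and in the product C3 carries both the hydrogen and the trifluoromethyl group. C3-C7 and C1-C3 are drawn as single bonds in the product.

The forecaster reasoned that this radical was very reactive and that its new bond to carbon was strong. The forecaster pictured the radical as pyramidal, close to its geometry in the product. An early transition state should follow, with a long forming bond and a ring only slightly distorted. The forecaster reasoned from addition to plain benzene as its reference. The triazene nitrogen on C7 was expected to donate electron density into the ring, which would stabilize the adduct. The cyano group was expected to offset this gain slightly, and the forecaster judged that effect small at a site meta to it. The second aryl ring should add some dispersion attraction at long range. These effects should lower the barrier a little below the reference value. The forming C3-C9 bond should stay long at the transition state, well beyond its length in the product.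

The measure is gas-phase electronic energy, from the isolated molecules. Both energies and geometries stem from a neural network potential, OrbMol v2. The addition comes with a barrier of 3.6 kcal/mol, and the blind forecast of 3.0 kcal/mol for the barrier turned out 0.6 kcal/mol too low. The path began from a single initial conformer.

The ring around C3 comes next. The calculation gives C3-C7 at 1.39 Å at the reactant end and C1-C3 measuring 1.39 Å at the path's reactant end. The computed geometry then shows a C3-C7 length of 1.41 Å in the transition structure and C1-C3 measuring 1.41 Å at the saddle point. Next come C3-C7 measuring 1.50 Å at the path's product end and C1-C3 measuring 1.50 Å at the product end of the path. The new bond appears with C3-C9 at 1.54 Å at the path's product end. The same bond appears with C3-C9 at 2.19 Å at the saddle, and the forecast of 2.32 Å for C3-C9 was 0.13 Å too long. The potential was trained to match ωB97M-V in def2-TZVPD. A shift fitted to DFT on similar steps raised the energy of the separated reactants by four tenths of a kcal/mol.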